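Student: Which bonds change in this ring when dihydrogen leaves it, and which groups sit around the carbons that give up their hydrogens?

Tutor: Let us read the groups off the reaction as drawn: `CN(C)C(=O)[C:9]1=[CH:6][CH2:5][CH:8]=[C:1](C)[CH2:11]1>>CN(C)C(=O)[c:9]1[cH:6][cH:5][cH:8][c:1](C)[cH:11]1.[H][H]`. As drawn, from left to right, this step is a loss of dihydrogen from a cyclohexa-1,4-diene to an arene. The reactant, `C[C:1]1=[CH:8][CH2:5][CH:6]=[C:9](C(=O)N(C)C)[CH2:11]1`, is a six-membered carbon ring with a dimethylamide group on C9 and a methyl group on C1. The reacting carbons are C11 and C5, each a ring methylene carrying two hydrogens. C11 stands between the two substituted carbons, with the dimethylamide group on one side and the methyl group on the other, while C5 has no substituent on either neighbouring ring carbon. The product side holds two molecules: the arene `C[c:1]1[cH:8][cH:5][cH:6][c:9](C(=O)N(C)C)[cH:11]1` and dihydrogen `[H][H]`. The new bond is H5-H11, joining one hydrogen from each methylene carbon. H5-C5 breaks, C11-H11 breaks, and C5 and C11 each keep one hydrogen. The ring bonds C5-C8, C5-C6, C1-C11 and C11-C9, drawn single in the reactant, gain double-bond character in the arene. C8-C1 and C9-C6, drawn double in the reactant, lose part of their double-bond character. The geometries, the harmonic frequencies and the energies all come from one level, B3LYP-D3(BJ)/def2-SVP in the gas phase; the two reaction energies told here are taken between the separate, relaxed molecules of the two sides, as the product side's energy less the reactant side's; in this class one molecule becomes two; 298.15 K, every species an ideal gas at 1 atm. This step's reaction energy: 0.7 kcal/mol in electronic energy, -14.6 kcal/mol in free energy; the correction is -15.3 kcal/mol. By itself the entropy term is -9.5 kcal/mol: each of the two products has translation and rotation of its own, where the one reactant had a single share; beside the entropy term stands -5.8 kcal/mol of zero-point energy and thermal enthalpy. Over all 8,144 computed steps in which one molecule becomes two, whatever their class, none larger than 24 non-hydrogen atoms, the middle one of the corrections is -15.1 kcal/mol; four in five stay between -17.1 kcal/mol and -13.3 kcal/mol; where no class is known, take 15.1 kcal/mol off the electronic reaction energy and keep a margin of 2.0 kcal/mol. The margin is too narrow for some kinds of splitting, though, which take off about 18 kcal/mol. -13.8 kcal/mol is the median correction of 117 counted steps of this one class; four in five of them lie from -15.3 kcal/mol to -13.3 kcal/mol; this step's own correction lies at the lower end of that range. With the class known, take 13.8 kcal/mol off a further step's electronic reaction energy to get the one in free energy, with a margin of 1.5 kcal/mol, that range's farthest reach from its median; the two margins come from how far the corrections scatter; the error of the level itself is in neither. This step by the coarser rule: -14.4 kcal/mol, against -14.6 kcal/mol from the calculation, a gap of 0.2 kcal/mol, inside that rule's margin of 2.0 kcal/mol. The class's rule yields 0.7 kcal/mol less 13.8 kcal/mol, that is -13.1 kcal/mol, and leaves 1.5 kcal/mol to the computed -14.6 kcal/mol: inside the class's margin of 1.5 kcal/mol; the nearer estimate is the coarser one.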